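We begin at the reactant end of the path, with every bond as drawn on the board: `[H]/[N:8]=[CH:2]/N(C)N[CH2:7][OH:6]>>CN(N[CH:7]=[O:6])[CH2:2][NH2:8]`. Let us read the left side along its chain. N8 carries one hydrogen and is doubly bonded to C2. C2 stands on a nitrogen that bears a methyl group, and that nitrogen is joined to a second nitrogen, which carries C7. On C7 sit two hydrogens, one of them H7, and O6, whose own hydrogen is H6. On the right side, C7 has become a formyl carbon and keeps one hydrogen, while C2 has become a methylene carbon. The former H7 now sits on C2 and the former H6 on N8, which carries two hydrogens there. The methyl group and the two chain nitrogens carry over from left to right as drawn.

So what has to happen? Two bonds form, C2-H7 and N8-H6. Two bonds break, C7-H7 and O6-H6. C7-O6 rises to a double bond, and C2-N8 drops to a single bond. H6 travels from O6 to N8 and H7 travels from C7 to C2, so when we walk around C2, H7, C7, O6, H6, N8 and back to C2, the reacting atoms form a ring of six atoms.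

Two questions go up on the board. Where along the path does the transition state lie? And do these bonds change together or one after the other?

For the numbers on the way, barriers are counted from the minimum at the reactant end of the path; unless something else is named they are given in electronic energy, in the gas phase, at B3LYP-D3(BJ)/def2-SVP. For the bonds, the bond orders are of Wiberg's kind, in the IAO basis and the charges are IAO charges.

Let us stop on the climb and put our eyes on the four bonds to H6 and H7, the two hydrogens on the move. At 23% of the stretch of the path in which the bonds change the electronic energy at B3LYP-D3(BJ)/def2-SVP in the gas phase is 36.7 kcal/mol above the minimum at the reactant end of the path, with C2-H7 at 2.02 Å (bond order 0.05), N8-H6 at 1.18 Å (0.58), C7-H7 at 1.14 Å (0.86), O6-H6 at 1.44 Å (0.31).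

From here we keep H7 in view, the hydrogen whose two bonds we have to compare next, and we take up the first question. Where is the top of the pass? The transition state comes at 55% of the stretch of the path in which the bonds change, and judged by how far the bond changes have come, the transition state is late. The climb to that saddle point comes out as a 48.0 kcal/mol barrier in electronic energy above the minimum at the reactant end of the path at B3LYP-D3(BJ)/def2-SVP in the gas phase, and beside it stands a 49.8 kcal/mol barrier in electronic energy above the minimum at the reactant end of the path at ωB97M-V/def2-TZVP//B3LYP-D3(BJ)/def2-SVP in the gas phase.

What do the atoms of the ring look like at the top? We read the same four bonds again, this time at the saddle point itself. At 55% of the stretch of the path in which the bonds change the electronic energy at B3LYP-D3(BJ)/def2-SVP in the gas phase is 48.0 kcal/mol above the minimum at the reactant end of the path, with C2-H7 at 1.56 Å (bond order 0.34), N8-H6 at 1.05 Å (0.78), C7-H7 at 1.34 Å (0.54), O6-H6 at 1.73 Å (0.12). The point at 55% of that stretch is not the path's end: its energy stands 50.0 kcal/mol above the minimum at the product end of the path. The calculation gives a reaction energy in electronic energy between the minima at the two ends of the path at B3LYP-D3(BJ)/def2-SVP in the gas phase that comes to -2.0 kcal/mol.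

How do the four bonds to H6 and H7 run along the path, together or one after the other? The path has a single stage. Taking the two new bonds, N8-H6 is half changed at 18% of the stretch of the path in which the bonds change, and C2-H7 is half changed at 61% of that stretch. Taking the two that break, O6-H6 is half changed at 18% of that stretch, and C7-H7 is half changed at 59% of that stretch. On the new bonds, along the path C2-H7 lags behind N8-H6. On the bonds that break, along the path C7-H7 lags behind O6-H6.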